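The reaction `COC(=O)[CH:2]=[N+:3]=[N-:5].COC[C:6](C)=[S:7]>>COC[C@:6]1(C)[N:5]=[N:3][C@@H:2](C(=O)OC)[S:7]1` requires two new bonds, C2-S7 and N5-C6, and no bond breaks. As drawn, from left to right, this step is a 1,3-dipolar cycloaddition of a diazo compound to a thiocarbonyl group. The diazo compound, `COC(=O)[CH:2]=[N+:3]=[N-:5]`, is the methyl ester of diazoacetic acid. Its reacting chain of three atoms runs C2, N3, N5: C2 carries one hydrogen and the ester group, N3 is drawn with a formal positive charge, and the terminal N5 is drawn with a formal negative charge. The partner, `COC[C:6](C)=[S:7]`, is an open-chain thioketone. Its C6 carries a methyl group and a methoxymethyl group and is doubly bonded to S7, which has no other substituent. The new bond C2-S7 joins the carbon of the diazo unit to the sulfur, and the new bond N5-C6 joins the terminal nitrogen to the thiocarbonyl carbon. C2-N3 drops to a single bond. S7-C6 drops to a single bond. N3-N5 is drawn as a double bond on both sides of the arrow. The ester group, the methyl group and the methoxymethyl group stay outside the drawn bond changes. The product, `COC[C@:6]1(C)[N:5]=[N:3][C@@H:2](C(=O)OC)[S:7]1`, contains a new five-membered ring made up of C2, N3, N5, C6 and S7, and it carries no formal charges. In that ring, C2 bears the hydrogen and the ester group, C6 bears the methyl and methoxymethyl groups, and each of these two carbons is a stereocentre. Barriers from the separated molecules, in electronic energy, in the gas phase, on geometries optimised at B3LYP-D3(BJ)/def2-SVP. This step's barrier is 4.7 kcal/mol at B3LYP-D3(BJ)/def2-SVP and 8.3 kcal/mol at B3LYP-D3(BJ)/def2-TZVP: it moves by +3.6 kcal/mol. Its class, 34 steps computed alike, has a median of +3.1 kcal/mol for that change, with eight of ten from +2.2 kcal/mol to +4.0 kcal/mol: this step lies inside that span. Add the class's median to a barrier at B3LYP-D3(BJ)/def2-SVP: in eight of ten or more of these steps the sum lay within 0.9 kcal/mol of the barrier at B3LYP-D3(BJ)/def2-TZVP; on a next step of the class allow for as much. This step's own sum, 7.8 kcal/mol, misses its barrier at B3LYP-D3(BJ)/def2-TZVP by 0.5 kcal/mol: within the allowance; without the median added the miss is 3.6 kcal/mol; this step is one of the 34 steps counted.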